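The bonds to make and break in `CO[C:2](=[CH2:7])[O:1][CH2:6]/[CH:5]=[CH:9]/c1ccncc1>>CO[C:2]([CH2:7][C@H:9](c1ccncc1)[CH:5]=[CH2:6])=[O:1]`: C7-C9 forms, O1-C6 breaks. Reading the left side, C2 carries the methoxy group and O1, and it is double bonded to the methylene end C7. O1 is bonded to the methylene C6, C6 to C5, and C5 is double bonded to C9, which bears the pyridine ring. On the right side C2 is the ester carbon: C2-O1 rises to a double bond and C7-C2 drops to a single bond. At the other end of the chain, C6-C5 rises to a double bond and C5-C9 drops to a single bond, which leaves a terminal vinyl group on C9. In the product C9 is bonded to C7, C5, the pyridine ring and one hydrogen.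

The step drawn here, read from left to right, is a Claisen-type [3,3]-sigmatropic rearrangement of an allyl vinyl or allyl aryl ether, sulfide or amine.

The saddle point and the minima on both sides were optimised at B3LYP-D3(BJ)/def2-SVP, and every other level here is a single point on those structures. At the saddle point the reacting atoms form a ring of six atoms, a chair. Open questions for later me: how high is the barrier where the structures were optimised, what does each other level give, and how big is each shift?

The setting, unless another is named: electronic energy, B3LYP-D3(BJ)/def2-SVP, the gas phase, with a barrier measured from the reactant at its lowest located minimum.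

The climb where the structures were optimised comes out as a barrier of 19.9 kcal/mol in electronic energy above the reactant at its lowest located minimum at B3LYP-D3(BJ)/def2-SVP in the gas phase. One single point with the dispersion term left off yields a barrier of 23.0 kcal/mol in electronic energy above the reactant at its lowest located minimum at B3LYP/def2-SVP//B3LYP-D3(BJ)/def2-SVP in the gas phase. Changing the basis set on the dispersion-corrected level, the calculation has a barrier of 18.1 kcal/mol in electronic energy above the reactant at its lowest located minimum at B3LYP-D3(BJ)/def2-TZVP//B3LYP-D3(BJ)/def2-SVP in the gas phase. Three single points with a different functional remain. The first of them yields a barrier of 26.7 kcal/mol in electronic energy above the reactant at its lowest located minimum at ωB97X-D/def2-SVP//B3LYP-D3(BJ)/def2-SVP in the gas phase. Its second basis set brings a barrier of 25.0 kcal/mol in electronic energy above the reactant at its lowest located minimum at ωB97X-D/def2-TZVP//B3LYP-D3(BJ)/def2-SVP in the gas phase. The third gives a barrier of 23.9 kcal/mol in electronic energy above the reactant at its lowest located minimum at ωB97X-D/6-311+G(d,p)//B3LYP-D3(BJ)/def2-SVP in the gas phase.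

Now the other end of the path, the product against the reactant, in the same order of levels. The structures' own level has a reaction energy of -30.0 kcal/mol in electronic energy between the reactant and the product, each at its lowest located minimum at B3LYP-D3(BJ)/def2-SVP in the gas phase. Next stands a reaction energy of -28.5 kcal/mol in electronic energy between the reactant and the product, each at its lowest located minimum at B3LYP/def2-SVP//B3LYP-D3(BJ)/def2-SVP in the gas phase. After that comes a reaction energy of -30.8 kcal/mol in electronic energy between the reactant and the product, each at its lowest located minimum at B3LYP-D3(BJ)/def2-TZVP//B3LYP-D3(BJ)/def2-SVP in the gas phase. For the different functional the entries are a reaction energy of -33.0 kcal/mol in electronic energy between the reactant and the product, each at its lowest located minimum at ωB97X-D/def2-SVP//B3LYP-D3(BJ)/def2-SVP in the gas phase. Then there is a reaction energy of -33.3 kcal/mol in electronic energy between the reactant and the product, each at its lowest located minimum at ωB97X-D/def2-TZVP//B3LYP-D3(BJ)/def2-SVP in the gas phase. The final entry is a reaction energy of -35.1 kcal/mol in electronic energy between the reactant and the product, each at its lowest located minimum at ωB97X-D/6-311+G(d,p)//B3LYP-D3(BJ)/def2-SVP in the gas phase.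

Back to the barrier, and to the shifts against the level of the structures. What does the dispersion term do by itself? At B3LYP-D3(BJ)/def2-SVP, in electronic energy, the D3(BJ) dispersion term lowers the barrier, counted from the reactant at its lowest located minimum, by 3.1 kcal/mol. For the change of basis set, going from B3LYP-D3(BJ)/def2-SVP to B3LYP-D3(BJ)/def2-TZVP//B3LYP-D3(BJ)/def2-SVP, in electronic energy in the gas phase, lowers the barrier, counted from the reactant at its lowest located minimum, by 1.8 kcal/mol. Then the three remaining levels, in the order used above. To begin with, going from B3LYP-D3(BJ)/def2-SVP to ωB97X-D/def2-SVP//B3LYP-D3(BJ)/def2-SVP, in electronic energy in the gas phase, raises the barrier, counted from the reactant at its lowest located minimum, by 6.8 kcal/mol. Next, going from B3LYP-D3(BJ)/def2-SVP to ωB97X-D/def2-TZVP//B3LYP-D3(BJ)/def2-SVP, in electronic energy in the gas phase, raises the barrier, counted from the reactant at its lowest located minimum, by 5.1 kcal/mol. And for the third, going from B3LYP-D3(BJ)/def2-SVP to ωB97X-D/6-311+G(d,p)//B3LYP-D3(BJ)/def2-SVP, in electronic energy in the gas phase, raises the barrier, counted from the reactant at its lowest located minimum, by 4.0 kcal/mol.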